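A discussion of this case can start from the groups that the drawing places on the reacting atoms. The reaction as drawn is `Cl[C:5]#[N+:7][N-:3]c1ccccc1.CO[C:6](C)=[CH2:8]>>CO[C@:6]1(C)[C:5](Cl)=[N:7][N:3](c2ccccc2)[CH2:8]1`. In `Cl[C:5]#[N+:7][N-:3]c1ccccc1`, C5 carries a chlorine atom and is triple-bonded to N7, which bears a formal positive charge; N3 bears a formal negative charge and carries a phenyl ring. In `[CH2:8]=[C:6](C)OC`, a carbon-carbon double bond joins C6 and C8. C6 carries a methoxy group and a methyl group, whereas C8 is a methylene end with no substituent. Thus C5 and N3 each bear one group, while C6 bears two and C8 none.

As drawn, from left to right, this step is a 1,3-dipolar cycloaddition of a nitrile imine to an alkene.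

Two bonds form, C5-C6 and N3-C8. The drawing pairs the chlorine-bearing carbon with the carbon that carries the methoxy group, and the phenyl-bearing nitrogen with the methylene end. C6-C8 drops to a single bond. In the product, C5-N7 is drawn as a double bond, C5 keeps its chlorine and N3 keeps its phenyl ring, while C6 is a ring carbon carrying both the methoxy and the methyl group. The product contains a five-membered ring.

What the drawings leave open is the energy along the path that joins them. Unless something else is named, an energy here is an electronic energy at B3LYP-D3(BJ)/def2-SVP in the gas phase and a barrier is counted from the complex of the two partners. Bond orders are Wiberg bond orders in the IAO basis. The distances to follow are those between C5 and C6 and between N3 and C8, the pairs that the two new bonds join. Once 1% of the stretch of the path in which the bonds change lies behind, the electronic energy at B3LYP-D3(BJ)/def2-SVP in the gas phase has come to 7.1 kcal/mol above the complex of the two partners; C5-C6 measures 2.68 Å (bond order 0.05), N3-C8 measures 2.76 Å (0.05).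

Where does the transition state lie? 32% of the stretch of the path in which the bonds change lies before the transition state. How far have the forming bonds come by then? Early or late is judged here by the bond orders: on average the two forming bonds have come 23% of their way at the transition state (early under 40%, late over 60%), which makes it early; the place on the way, in per cent of the stretch, is a second measure. How high does the transition state stand? The calculation assigns it a barrier of 10.0 kcal/mol above the complex of the two partners, in electronic energy at B3LYP-D3(BJ)/def2-SVP in the gas phase. The same saddle point carries a barrier of 13.5 kcal/mol above the complex of the two partners, in electronic energy at ωB97M-V/def2-TZVP//B3LYP-D3(BJ)/def2-SVP in the gas phase.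

Along the path the bonds change in one stage. The atoms to read next are again C5, C6, N3 and C8, now on the product side of the transition state. Once 48% of the stretch of the path in which the bonds change lies behind, the electronic energy at B3LYP-D3(BJ)/def2-SVP in the gas phase has come to 7.3 kcal/mol above the complex of the two partners; C5-C6 measures 2.14 Å (bond order 0.43), N3-C8 measures 2.23 Å (0.41). The point at 48% of that stretch is not the path's end: its energy stands 65.3 kcal/mol above the minimum at the product end of the path. The step has a -58.0 kcal/mol reaction energy between the minima at the two ends of the path, in electronic energy at B3LYP-D3(BJ)/def2-SVP in the gas phase.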